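`C/[CH:7]=[CH:8]\OC(F)(F)F.C[C:1](=[O:10])[O:6][OH:4]`

Look at the two molecules as drawn, and start with what sits on the reacting atoms. In the alkene, C7 carries a methyl group and C8 carries a trifluoromethoxy group, so an oxygen stands directly on the double bond. In the peracid, O4 bears H4 and is bonded to O6. O6 in turn sits on C1, which also holds the carbonyl oxygen O10 and a methyl group.

Here is the step you are asked to follow: `C/[CH:7]=[CH:8]\OC(F)(F)F.C[C:1](=[O:10])[O:6][OH:4]>>C[C@@H:7]1[C@H:8](OC(F)(F)F)[O:4]1.C[C:1]([OH:10])=[O:6]`.

As drawn, from left to right, this step is an epoxidation of an alkene by a peracid (the Prilezhaev reaction).

Now count what changes. Three bonds form: C7-O4, C8-O4 and H4-O10. Two break: O4-H4 and O4-O6. C7-C8 drops to a single bond, C1-O10 drops to a single bond, and O6-C1 rises to a double bond.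

What would you expect from the structures alone? The forecaster reasoned that the oxygen on C8 would push electron density into the double bond and that the trifluoromethyl group would pull much of that donation back. It expected a barrier below that of a plain alkene. The forecaster judged the oxygen transfer to be the demanding part of the event. It reasoned that H4 would still sit on O4 at the saddle point and that H4-O10 would form after C8-O4. The forecaster pictured the proton's move being completed past the saddle point, so the path would have two stages. It argued that a strongly exothermic step should have its carbon-oxygen bonds only partly made at the saddle point. It concluded that the transition state would be early.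

Now walk along the path itself. The setting, unless another is named: electronic energy, B3LYP-D3(BJ)/def2-SVP, the gas phase, with a barrier measured from the complex of the two partners. The bond orders are of Wiberg's kind, in the IAO basis and the charges are IAO charges.

Keep your eye on O4 and its neighbours. At 26% of the stretch of the path in which the bonds change, the electronic energy at B3LYP-D3(BJ)/def2-SVP in the gas phase is 17.8 kcal/mol above the complex of the two partners, with C7-O4 at 2.17 Å (bond order 0.18), C8-O4 at 2.26 Å (0.15), H4-O10 at 1.63 Å (0.14), O4-H4 at 1.00 Å (0.72), O4-O6 at 1.70 Å (0.70).

Where does the transition state lie? The transition state comes at 42% of the stretch of the path in which the bonds change.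

How high is it? The calculation gives a barrier of 28.8 kcal/mol at ωB97M-V/def2-TZVP//B3LYP-D3(BJ)/def2-SVP in the gas phase, in electronic energy, above the complex of the two partners. The path itself carries a barrier of 20.3 kcal/mol at B3LYP-D3(BJ)/def2-SVP in the gas phase, in electronic energy, above the complex of the two partners. The blind forecast of 13.0 kcal/mol for the barrier in electronic energy above the complex of the two partners at B3LYP-D3(BJ)/def2-SVP in the gas phase turned out 7.3 kcal/mol too low.

How far have the bonds come at that point? The blind forecast that the transition state would be early holds: at the transition state the several forming and breaking bonds stand, on average, at 29% of their change in bond order; under 40% counts as early and over 60% as late, so it is early; the per cent of the stretch measures something else, the place on the way.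

Do the bonds change together or one after the other? Along the path O4-O6 changes before H4-O10. O4-O6 reaches half of its change at 43% of the stretch of the path in which the bonds change, and H4-O10 reaches half of its change at 78% of that stretch. Along the path H4-O10 and O4-H4 change together. On the shape of the path, the blind forecast that the path would run in two stages does not hold: along the path the bonds change in one stage. Turning to C8-O4 and H4-O10, the forecast that C8-O4 would change before H4-O10 along the path stays open: the calculation does not settle it.

Now look at H4 and the two bonds on either side of it. At 75% of the stretch of the path in which the bonds change, the electronic energy at B3LYP-D3(BJ)/def2-SVP in the gas phase is 7.8 kcal/mol above the complex of the two partners, with C7-O4 at 1.69 Å (bond order 0.71), C8-O4 at 1.84 Å (0.58), H4-O10 at 1.39 Å (0.35), O4-H4 at 1.16 Å (0.51), O4-O6 at 2.14 Å (0.14).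

From the point at 75% of that stretch the energy has 66.5 kcal/mol yet to fall to the minimum at the product end of the path. The step as a whole has a -58.7 kcal/mol reaction energy at B3LYP-D3(BJ)/def2-SVP in the gas phase, in electronic energy, between the minima at the two ends of the path.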